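Cyclopropyl member: `c1ccc([C:5]2=[N:3][C@H:8](C3CC3)[CH2:4]2)cc1>>c1ccc([C:5](/[N:3]=[CH:8]\C2CC2)=[CH2:4])cc1`

Ethoxy member: `CCO[C@H:8]1[CH2:4][C:5](c2ccccc2)=[N:3]1>>CCO/[CH:8]=[N:3]\[C:5](c1ccccc1)=[CH2:4]`

Taken from left to right as drawn, the one reaction is a four-electron ring opening of a 1-azetine and so is the other.

Same in both members: the left-hand side is a four-membered ring of C5, N3, C8 and C4 with a phenyl group on C5, and the right-hand side is an open chain of C4, C5, N3 and C8 with that phenyl group on C5. On the left, C5 and N3 share the ring's double bond, C4 is a methylene carbon, and C8 carries one hydrogen and the varied group. On the right, C4 is a terminal methylene.

One bond is gone: C4-C8 breaks, and the ring goes with it. The right-hand side has no connection between atoms that the left-hand side lacks, but its bonds are drawn differently: C4-C5 rises to a double bond, N3-C8 rises to a double bond, and C5-N3 drops to a single bond.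

The one changed group is the substituent on C8: a cyclopropyl ring in the cyclopropyl member, joined through one ring carbon, and an ethoxy group in the ethoxy member, joined through its oxygen. On both sides it sits directly on C8, an atom whose bonds change: on the left at the ring end of C4-C8, on the right at the chain end of N3-C8.

A difference of 1.0 kcal/mol or less is too close to call; above that, the lower reaction energy is the more negative or less positive one; both reaction energies are defined alike: the difference between the reactant and the product, each at its lowest located minimum, with the left-hand side subtracted; only the level changes; the reaction energies stay electronic and in the gas phase; structures are not part of the comparison: reactants and products are those optimised at B3LYP-D3(BJ)/def2-SVP for both levels.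

At B3LYP/def2-SVP, -3.3 kcal/mol is computed as the reaction energy of the cyclopropyl member, -6.0 kcal/mol as that of the ethoxy member: a difference of 2.7 kcal/mol, and the ethoxy member lies lower.

The reaction energies at B3LYP-D3(BJ)/def2-SVP are -4.6 kcal/mol (the cyclopropyl member) and -8.2 kcal/mol (the ethoxy member); the difference comes to 3.6 kcal/mol, and the lower value belongs to the ethoxy member.

The difference, the ethoxy member's reaction energy less the cyclopropyl member's, is what a formal exchange would cost or give: the ethoxy member's reaction forwards together with the cyclopropyl member's backwards.

As the level changes, the cyclopropyl member's reaction energy shifts by -1.3 kcal/mol, the ethoxy member's by -2.2 kcal/mol; that takes the difference from -2.7 kcal/mol to -3.6 kcal/mol: a change of 0.9 kcal/mol.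

Within the class (399 counted pairs from 336 reactions), by size, reaction energies shift by 1.0 kcal/mol in the median and differences change by 0.3 kcal/mol; eight in ten differences change by no more than 0.7 kcal/mol; of 312 pairs with a lower member at B3LYP/def2-SVP, that member is still the lower at B3LYP-D3(BJ)/def2-SVP in 297, the other one in 1, and the call is too close in 14; that count includes this pair.

If the pair is a new one of this class, the difference at B3LYP-D3(BJ)/def2-SVP can be put equal to the one at B3LYP/def2-SVP, a rule that is off by 0.7 kcal/mol or less eight times out of ten; the ranking is kept in 297 of 312 ranked pairs; single reaction energies are shifted at least twice as much, 1.0 kcal/mol against 0.3 kcal/mol in the median; what is measured is the change of level, not the error of either level.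

The rule, applied to this pair, misses by 0.9 kcal/mol, outside the 0.7 kcal/mol allowed; and the ethoxy member keeps the lower reaction energy from B3LYP/def2-SVP to B3LYP-D3(BJ)/def2-SVP.

How often such an estimate holds was counted on some computed cases of the class; for further cases it may hold less often.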